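Start with who sits where in `Brc1ccc(-[c:3]2[n:2][n:6][cH:5][n:9][n:1]2)cc1.CO[C:8]#[CH:7]>>CO[C:8]1=[CH:7][C@H:5]2[N:6]=[N:2][C@:3]1(c1ccc(Br)cc1)[N:1]=[N:9]2`. The six-membered ring of `Brc1ccc(-[c:3]2[n:2][n:6][cH:5][n:9][n:1]2)cc1` holds four nitrogens and two carbons. C3 carries the bromophenyl group, with N1 and N2 on either side of it, and C5 carries a hydrogen, with N6 and N9 on either side of it. In `[CH:7]#[C:8]OC` the methoxy group stands on C8 and a plain hydrogen on C7.

As drawn, from left to right, this step is a Diels-Alder reaction of an azine with an alkyne.

Two bonds form, C3-C8 and C5-C7. The carbon with the methoxy group ends up tied to the carbon with the aryl group, and the two carbons with hydrogens end up tied to each other. In `CO[C:8]1=[CH:7][C@H:5]2[N:6]=[N:2][C@:3]1(c1ccc(Br)cc1)[N:1]=[N:9]2`, N1-N9 rises to a double bond and N2-N6 rises to a double bond, while C3-N1, C3-N2, N9-C5 and N6-C5 each drop to a single bond. C8-C7 is drawn triple on the left and double on the right.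

The saddle point and the minima on both sides were optimised at B3LYP-D3(BJ)/def2-SVP, and every other level here is a single point on those geometries. How high is the barrier at the level of the optimisation? What do the other levels give for this same saddle point, and how far does each number stand from the first?

For a start, energies are given in electronic energy at B3LYP-D3(BJ)/def2-SVP in the gas phase and a barrier is counted from the separated molecules, unless something else is named. The step has a barrier of 13.0 kcal/mol above the separated molecules, in electronic energy at B3LYP-D3(BJ)/def2-SVP in the gas phase. Across the whole step the calculation has a -43.3 kcal/mol reaction energy between the separate, relaxed molecules of the two sides, in electronic energy at B3LYP-D3(BJ)/def2-SVP in the gas phase.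

What does a new basis set give, with the same method kept? The step now has a barrier of 16.0 kcal/mol above the separated molecules, in electronic energy at B3LYP-D3(BJ)/def2-TZVP//B3LYP-D3(BJ)/def2-SVP in the gas phase. Beside it stands a -38.9 kcal/mol reaction energy between the separate, relaxed molecules of the two sides, in electronic energy at B3LYP-D3(BJ)/def2-TZVP//B3LYP-D3(BJ)/def2-SVP in the gas phase. Set against B3LYP-D3(BJ)/def2-SVP, B3LYP-D3(BJ)/def2-TZVP//B3LYP-D3(BJ)/def2-SVP raises the barrier, counted from the separated molecules, by 3.0 kcal/mol; both barriers are in electronic energy in the gas phase.

Three further levels share that basis set, each with a method of its own. The next single point gives a barrier of 12.5 kcal/mol above the separated molecules, in electronic energy at PBE0-D3(BJ)/def2-TZVP//B3LYP-D3(BJ)/def2-SVP in the gas phase. Its companion for the two sides is a -49.2 kcal/mol reaction energy between the separate, relaxed molecules of the two sides, in electronic energy at PBE0-D3(BJ)/def2-TZVP//B3LYP-D3(BJ)/def2-SVP in the gas phase. Set against B3LYP-D3(BJ)/def2-SVP, PBE0-D3(BJ)/def2-TZVP//B3LYP-D3(BJ)/def2-SVP moves the barrier, counted from the separated molecules, by 0.5 kcal/mol: the two values count as about the same; both barriers are in electronic energy in the gas phase.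

Another single point puts the step at a barrier of 17.8 kcal/mol above the separated molecules, in electronic energy at M06-2X/def2-TZVP//B3LYP-D3(BJ)/def2-SVP in the gas phase. For the two sides it has a -41.2 kcal/mol reaction energy between the separate, relaxed molecules of the two sides, in electronic energy at M06-2X/def2-TZVP//B3LYP-D3(BJ)/def2-SVP in the gas phase. Set against B3LYP-D3(BJ)/def2-SVP, M06-2X/def2-TZVP//B3LYP-D3(BJ)/def2-SVP raises the barrier, counted from the separated molecules, by 4.8 kcal/mol; both barriers are in electronic energy in the gas phase.

The third of these has a barrier of 17.1 kcal/mol above the separated molecules, in electronic energy at ωB97M-V/def2-TZVP//B3LYP-D3(BJ)/def2-SVP in the gas phase. With it comes a -45.7 kcal/mol reaction energy between the separate, relaxed molecules of the two sides, in electronic energy at ωB97M-V/def2-TZVP//B3LYP-D3(BJ)/def2-SVP in the gas phase. Set against B3LYP-D3(BJ)/def2-SVP, ωB97M-V/def2-TZVP//B3LYP-D3(BJ)/def2-SVP raises the barrier, counted from the separated molecules, by 4.1 kcal/mol; both barriers are in electronic energy in the gas phase.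

The remaining level uses the basis set of the optimisation and has a barrier of 16.9 kcal/mol above the separated molecules, in electronic energy at ωB97X-D/def2-SVP//B3LYP-D3(BJ)/def2-SVP in the gas phase. Next to that number stands a -46.5 kcal/mol reaction energy between the separate, relaxed molecules of the two sides, in electronic energy at ωB97X-D/def2-SVP//B3LYP-D3(BJ)/def2-SVP in the gas phase. Set against B3LYP-D3(BJ)/def2-SVP, ωB97X-D/def2-SVP//B3LYP-D3(BJ)/def2-SVP raises the barrier, counted from the separated molecules, by 3.9 kcal/mol; both barriers are in electronic energy in the gas phase.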